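What is the barrier of this step, and how does the quoted number depend on where the count starts and on the level of theory?

The reactant is `[CH:7]#[C:1][CH2:4][O:5][C:9](=[CH2:6])c1ncco1`. On C9 stand an oxazole ring, the methylene end C6 through a double bond, and O5. O5 is bonded to the methylene carbon C4, and C4 is bonded to C1 of the alkyne C1-C7. C7 bears a hydrogen. The reaction as drawn is `c1coc([C:9]([O:5][CH2:4][C:1]#[CH:7])=[CH2:6])n1>>c1coc([C:9](=[O:5])[CH2:6][CH:7]=[C:1]=[CH2:4])n1`.

As drawn, from left to right, this step is a propargyl Claisen-type [3,3]-sigmatropic rearrangement to an allene.

C6-C7 forms and O5-C4 breaks. C9-O5 rises to a double bond, C6-C9 drops to a single bond, C4-C1 rises to a double bond and C1-C7 drops to a double bond. At the transition state the reacting atoms C7, C1, C4, O5, C9 and C6 form a ring of six atoms.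

The forecaster pictured one cyclic shift with no charged intermediate. The forecaster reasoned that the linear alkyne must bend and that an allene must form, and it expected a barrier somewhat above that of the allyl analogue. The forecaster also expected the oxazole ring on C9 to lower the barrier slightly. For the energy of the whole step, the forecaster argued that a strong carbonyl bond conjugated with the oxazole and a new carbon-carbon sigma bond should make the reaction clearly downhill. It reasoned that the allene would give back part of that gain.

Numbers need a convention. The level is ωB97M-V/def2-TZVP//B3LYP-D3(BJ)/def2-SVP in the gas phase and the energies are given in electronic energy, unless something else is named; a barrier is counted from the reactant at its lowest located minimum.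

For the climb to the saddle point, the calculation finds a 28.1 kcal/mol barrier in electronic energy above the reactant at its lowest located minimum at ωB97M-V/def2-TZVP//B3LYP-D3(BJ)/def2-SVP in the gas phase. The blind forecast of 29.0 kcal/mol for the barrier in electronic energy above the reactant at its lowest located minimum at ωB97M-V/def2-TZVP//B3LYP-D3(BJ)/def2-SVP in the gas phase lies 0.9 kcal/mol over the calculated value and counts as a hit.

The count can also start where the path itself starts, and the step then shows a 26.0 kcal/mol barrier in electronic energy above the minimum at the reactant end of the path at ωB97M-V/def2-TZVP//B3LYP-D3(BJ)/def2-SVP in the gas phase.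

Next comes the level of theory, with the geometries left as they are. The barrier in electronic energy above the reactant at its lowest located minimum in the gas phase, always with the saddle point and the minima on both sides as optimised at B3LYP-D3(BJ)/def2-SVP, comes to 23.2 kcal/mol at B3LYP-D3(BJ)/def2-SVP, 23.1 kcal/mol at B3LYP/6-31G(d), 20.6 kcal/mol at B3LYP-D3(BJ)/6-31G(d), 28.4 kcal/mol at ωB97X-D/def2-SVP and 28.1 kcal/mol at ωB97M-V/def2-TZVP. Taking the level of the geometries as the reference, going from B3LYP-D3(BJ)/def2-SVP to B3LYP/6-31G(d)//B3LYP-D3(BJ)/def2-SVP, in electronic energy in the gas phase, moves the barrier, counted from the reactant at its lowest located minimum, by 0.1 kcal/mol, which counts as about the same. Next, going from B3LYP-D3(BJ)/def2-SVP to B3LYP-D3(BJ)/6-31G(d)//B3LYP-D3(BJ)/def2-SVP, in electronic energy in the gas phase, lowers the barrier, counted from the reactant at its lowest located minimum, by 2.6 kcal/mol. Finally, going from B3LYP-D3(BJ)/def2-SVP to ωB97X-D/def2-SVP//B3LYP-D3(BJ)/def2-SVP, in electronic energy in the gas phase, raises the barrier, counted from the reactant at its lowest located minimum, by 5.2 kcal/mol.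

The path ends at the product `C=C=CCC(=O)c1ncco1`, and the reaction energy remains to be given. The path yields a reaction energy in electronic energy between the minima at the two ends of the path at ωB97M-V/def2-TZVP//B3LYP-D3(BJ)/def2-SVP in the gas phase that comes to -26.2 kcal/mol. It also shows a reaction energy in electronic energy between the minima at the two ends of the path at B3LYP-D3(BJ)/def2-SVP in the gas phase that comes to -27.7 kcal/mol. The separate molecules give a reaction energy in electronic energy between the separate, relaxed molecules of the two sides at ωB97M-V/def2-TZVP//B3LYP-D3(BJ)/def2-SVP in the gas phase that comes to -25.0 kcal/mol. The blind forecast of -18.0 kcal/mol for the reaction energy in electronic energy between the separate, relaxed molecules of the two sides at ωB97M-V/def2-TZVP//B3LYP-D3(BJ)/def2-SVP in the gas phase lies 7.0 kcal/mol over the calculated value.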